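I start with what the forecaster could see: two drawn molecules, the list of bonds that change, and the question. It had no energy, no length and no charge from any calculation.

Let me set the structures down. The reaction is `O[CH:2]=[O:5].C[C:7](N)=[CH2:6]>>C[C:7]1(N)[CH:2](O)[O:5][CH2:6]1`. In names, partner A is `[CH2:6]=[C:7](C)N`, which bears C6 and C7, and partner B is `[O:5]=[CH:2]O`, which bears C2 and O5. C7 carries a methyl group and an amino group. C6 is a methylene end. C2 carries a hydroxyl group and is doubly bonded to O5. Two bonds form, C7-C2 and C6-O5. The product `CC1(N)COC1O` holds a ring of four atoms, three carbons and one oxygen.

Now the reasoning that was made blind. The forecaster reasoned that the amino nitrogen would push electron density toward C6. It thought that C6 should be the nucleophilic end and that C7 should be the accepting end. In the forecaster's view C2 would be the electrophilic end of the carbonyl group, and O5 would be its nucleophilic end. The forecaster concluded that the new bonds would pair like with like at both ends. It reasoned that no charge-separated intermediate could be stabilised, so both bonds should develop side by side. On the barrier it expected a high value. For the geometry, the forecaster argued that the carbon-oxygen contact should be the tighter of the two, while the carbon-carbon contact should sit longer. It judged that both bonds would stand about midway to their final lengths, so the saddle point should be central.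

I turn to the optimised saddle point, where the reacting atoms form a ring of four atoms. I take the carbon-carbon contact as my opening item. The structure has a C7-C2 distance of 1.94 Å at the transition state. The forecast of 2.20 Å for C7-C2 came out 0.26 Å too long. Next the contact to oxygen. Here I find a C6-O5 distance of 2.00 Å. On this length, the forecast of 1.98 Å for C6-O5 came out 0.02 Å too short, which counts as a hit. But the guess that the carbon-oxygen contact would be the tighter of the two does not hold: C7-C2 is the shorter.

How far have the bonds come? I need a convention for that: the bond orders are of Wiberg's kind, in the IAO basis and the charges are IAO charges, at B3LYP-D3(BJ)/def2-SVP. With it, C7-C2 has covered 47% of the way to its product bond order at the transition state, and C6-O5 has covered 35% of the way to its product bond order. Over the pair, the two forming bonds have made 41% of their change in bond order on average. As to where the saddle point lies, the blind forecast that the transition state would be central holds: the transition state is central.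

What remains is the height. The convention comes in now: barriers are counted from the separated molecules; unless something else is named they are given in electronic energy, in the gas phase, at M06-2X/def2-TZVP//B3LYP-D3(BJ)/def2-SVP. The calculation gives a barrier in electronic energy above the separated molecules at M06-2X/def2-TZVP//B3LYP-D3(BJ)/def2-SVP in the gas phase that comes to 66.7 kcal/mol. For the height, the blind forecast of 42.0 kcal/mol for the barrier in electronic energy above the separated molecules at M06-2X/def2-TZVP//B3LYP-D3(BJ)/def2-SVP in the gas phase came out 24.7 kcal/mol too low.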